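The ring of `COc1ccc([C:3]2=[C:4](C#N)[C:1](=[O:5])[C:10](=[O:6])[O:7]2)cc1` has five members: O7, C3, C4, C1 and C10. C3 carries a methoxyphenyl group and is bound to the ring oxygen O7. Its neighbour C4 carries a cyano group, and C3 and C4 share the ring's double bond. C1 bears the carbonyl oxygen O5. C10 bears the carbonyl oxygen O6 and sits between C1 and O7, so the two carbonyl carbons C1 and C10 stand side by side. With the reacting atoms labelled, the step is drawn as `COc1ccc([C:3]2=[C:4](C#N)[C:1](=[O:5])[C:10](=[O:6])[O:7]2)cc1>>COc1ccc([C:3]([C:4](C#N)=[C:1]=[O:5])=[O:7])cc1.[C-:10]#[O+:6]`.

As drawn, from left to right, this step is a loss of carbon monoxide from a furan-2,3-dione to an alpha-oxoketene.

As drawn, O7-C10 and C10-C1 break, and C10 leaves with O6 as carbon monoxide. In the drawn product O7 is a carbonyl oxygen on C3, C3-C4 has dropped to a single bond, C10-O6 has risen to a triple bond, and C4 is double-bonded to C1, which is double-bonded to O5.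

Which of the two bonds should go first? The forecaster reasoned that the bond between the two carbonyl carbons would be the weakest link in the ring. It thought O7-C10 a stronger ester linkage that would keep the departing carbon monoxide loosely attached. C10-C1 would then lengthen first, and O7-C10 would follow. The forecaster pictured one transition state with two distinguishable stages on the way to it. The forecaster reasoned that conjugation in the ketene should keep the barrier in check. Loss of a small molecule should put the transition state past the midpoint, and the forecaster concluded that the early weakening of the first bond would keep it central.

To follow the path, a convention is needed: unless something else is named, an energy here is an electronic energy at B3LYP-D3(BJ)/def2-SVP in the gas phase, and a barrier is counted from the minimum at the reactant end of the path. For the bonds, by bond order is meant the Wiberg bond order in the IAO basis, by charge the IAO charge.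

Which lengths do O7-C10 and C10-C1 have near the reactant end? 1% into the stretch of the path in which the bonds change, the electronic energy at B3LYP-D3(BJ)/def2-SVP in the gas phase stands at 7.6 kcal/mol above the minimum at the reactant end of the path; O7-C10 is 1.47 Å long (bond order 0.87), C10-C1 is 1.60 Å long (0.85).

In which sequence do the two ring bonds go? The blind forecast that C10-C1 would change before O7-C10 along the path does not hold: along the path C10-C1 lags behind O7-C10. O7-C10 is half changed at 25% of the stretch of the path in which the bonds change, and C10-C1 is half changed at 44% of that stretch.

Then the eye goes back to O7-C10 and C10-C1. 51% into the stretch of the path in which the bonds change, the electronic energy at B3LYP-D3(BJ)/def2-SVP in the gas phase stands at 33.9 kcal/mol above the minimum at the reactant end of the path; O7-C10 is 2.11 Å long (bond order 0.22), C10-C1 is 2.10 Å long (0.35). At 51% of that stretch the path is not yet at its end: the energy there lies 8.7 kcal/mol above the minimum at the product end of the path. The step as a whole carries a reaction energy in electronic energy between the minima at the two ends of the path at B3LYP-D3(BJ)/def2-SVP in the gas phase that comes to 25.2 kcal/mol.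

Where does the transition state lie? The transition state lies at 59% of the stretch of the path in which the bonds change. The blind forecast that the transition state would be central does not hold: judged by how far the bond changes have come at the transition state, 77% on average (under 40% early, over 60% late), the transition state is late; the per cent of the stretch says where it lies on the way, which is another measure.

How high is the barrier? The calculation gives a barrier in electronic energy above the minimum at the reactant end of the path at ωB97M-V/def2-TZVP//B3LYP-D3(BJ)/def2-SVP in the gas phase that comes to 30.5 kcal/mol. Beside it stands a barrier in electronic energy above the minimum at the reactant end of the path at B3LYP-D3(BJ)/def2-SVP in the gas phase that comes to 34.2 kcal/mol. The blind forecast of 30.0 kcal/mol for the barrier in electronic energy above the minimum at the reactant end of the path at B3LYP-D3(BJ)/def2-SVP in the gas phase was 4.2 kcal/mol too low.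

And the shape of the whole path? The blind forecast that the path would run in two stages does not hold: the path has a single stage. This step's reaction energy is better taken from ωB97M-V/def2-TZVP, which on the same geometries gives +16.4 kcal/mol.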